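`COc1cccc([C:1](=[O:9])/[CH:8]=[CH:2]\[O:6][SiH3:4])c1`

An aryl ring with a methoxy group meta to its point of attachment sits on the carbonyl carbon C1, and a silyl group sits on O6, in the step `COc1cccc([C:1](=[O:9])/[CH:8]=[CH:2]\[O:6][SiH3:4])c1>>COc1cccc(/[C:1]([O:9][SiH3:4])=[CH:8]/[CH:2]=[O:6])c1`.

As drawn, from left to right, this step is a 1,5-shift of a silyl group between the two oxygens of a silyl enol ether of a 1,3-dicarbonyl compound.

What does the reactant hold at its reacting atoms? C1 is double-bonded to O9 and single-bonded to C8. C8 is double-bonded to C2, and each of these two carbons bears one hydrogen. C2 carries O6, and O6 carries Si4, which bears three hydrogens. Across the C8-C2 double bond, C1 and O6 are drawn cis.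

What does the product hold there? Si4 stands on O9, and C1 keeps the aryl ring. C2 is an aldehyde carbon with its one hydrogen. Across the C1-C8 double bond, O9 and C2 are drawn cis.

Which bonds change? The O9-Si4 bond forms and the O6-Si4 bond breaks. C1-C8 rises to a double bond, and C2-O6 rises to a double bond. O9-C1 drops to a single bond, and C8-C2 drops to a single bond.

All barriers rest on electronic energies from B3LYP-D3(BJ)/def2-SVP; a barrier is counted from the reactant at its lowest located minimum; a solvent model enters by single points alone, on the geometries optimised in the gas phase.

The barrier of this step is 4.0 kcal/mol in a conductor-like polarizable continuum model of acetonitrile, 3.8 kcal/mol in the SMD (solvation model based on density) continuum model of acetonitrile; that makes a shift of -0.2 kcal/mol.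

With 171 steps of this class counted, eight of ten shifts lie from -0.3 kcal/mol to -0.2 kcal/mol, around a median of -0.2 kcal/mol; this step belongs to those counted and lies at the upper edge of that span.

Should a further step of the class come up, to get the barrier in the SMD model of acetonitrile, take 0.2 kcal/mol off the one in the conductor-like model of acetonitrile; the margin on that is 0.1 kcal/mol, the farthest that the span runs from its median; what the margin covers is the shift's spread among the counted steps, not a model's error.

For the step at hand, 4.0 kcal/mol less 0.2 kcal/mol gives 3.8 kcal/mol, the very value computed in the SMD model of acetonitrile, to the tenth; had nothing been taken off, 0.2 kcal/mol would lie between the two.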